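In `O=[S@:5]1[O:8][CH2:6][CH:7]=[CH:2][C@@H:1]1c1ccc(F)cc1>>O=[S:5]=[O:8].Fc1ccc(/[CH:1]=[CH:2]/[CH:7]=[CH2:6])cc1`, C1 carries a para-fluorophenyl group and one hydrogen and is bonded to S5, and C6 is a methylene group bonded to O8. The step drawn here, read from left to right, is a retro-hetero-Diels-Alder loss of sulfur dioxide from a sultine to a diene. On the left stands one molecule, a six-membered ring of S5, O8, C6, C7, C2 and C1, with a double bond between C2 and C7. S5 also bears a doubly bonded oxygen outside the ring, and S5 and C1 are both drawn as stereocentres. On the right stand two molecules. One is sulfur dioxide, in which S5 holds O8 and the other oxygen. The other is an open-chain diene with its four carbons in the order C6, C7, C2, C1, where C6 is the terminal methylene group and C1 bears the para-fluorophenyl group, drawn trans to C7 across the C1-C2 double bond. Two bonds break, C1-S5 and C6-O8. C1-C2 rises to a double bond, C7-C6 rises to a double bond, and O8-S5 rises to a double bond, while C2-C7 drops to a single bond. The geometries come from B3LYP-D3(BJ)/def2-SVP and stay the same at both levels; the comparison is of electronic energies in the gas phase; each reaction energy is taken between the separate, relaxed molecules of the two sides. At B3LYP/def2-SVP this step's reaction energy is 2.5 kcal/mol; at B3LYP-D3(BJ)/def2-SVP it is 11.6 kcal/mol: a shift of +9.1 kcal/mol. Among the 326 steps counted for this class, the shift has a median of +7.7 kcal/mol, eight of ten from +6.0 kcal/mol to +8.9 kcal/mol; this step, one of those counted, lies over that span. As to a further step of the class, the reaction energy at B3LYP-D3(BJ)/def2-SVP is estimated as the one at B3LYP/def2-SVP plus 7.7 kcal/mol; the margin is 1.7 kcal/mol (how far the span above reaches from its median); the margin tells how well the one level can stand in for the other in this class, not how accurate either is. Worked on this step, 2.5 kcal/mol plus 7.7 kcal/mol makes 10.2 kcal/mol, where B3LYP-D3(BJ)/def2-SVP gives 11.6 kcal/mol, a gap of 1.4 kcal/mol, inside the margin; since the margin is the span's longer side, a step beyond the end nearer the median can still lie inside it. A basis as small as def2-SVP describes oxidised sulfur poorly. With the geometries unchanged, a better level, ωB97M-V/def2-TZVP, gives this step a reaction energy of +6.3 kcal/mol.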